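What does the transition state of the step `[BH3-:4][NH3+:6].FC(F)(F)[C:8](c1ccc(Br)cc1)=[O:3]>>[BH2:4][NH2:6].FC(F)(F)[C@H:8](c1ccc(Br)cc1)[OH:3]` look like, and how high is its barrier?

The forecaster could see the structures, the bonds that change, the level and the medium; it could see no number of the calculation. The step drawn here, read from left to right, is a transfer of two hydrogens from an amine borane to a carbonyl group. Partner A is `[BH3-:4][NH3+:6]`, which bears H4, B4, H6 and N6, and partner B is `[O:3]=[C:8](c1ccc(Br)cc1)C(F)(F)F`, which bears O3 and C8. In partner A, B4 carries H4 and N6 carries H6, with a formal negative charge on B4 and a formal positive charge on N6. In partner B, C8 is double-bonded to O3 and also bears the trifluoromethyl group and the para-bromophenyl ring. H6-O3 and H4-C8 form, while H6-N6 and B4-H4 break, and C8-O3 drops to a single bond.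

The forecaster reasoned that the trifluoromethyl group would make C8 very electrophilic and help the transfer of H4 to C8. It thought the para-bromophenyl ring would withdraw charge mildly and add some conjugative stabilisation on O3. The forecaster concluded that both groups would push the barrier below that of an ordinary dialkyl ketone. It guessed a value for the barrier on those grounds. The forecaster reasoned that H4 would move ahead of H6 because O3 would turn strongly basic only once negative charge built up there. It expected H6-N6 to be stretched slightly at the saddle point and H6-O3 to be still long. The forecaster concluded that the transition state should be early because the step would be strongly exothermic and the proton transfer would have hardly begun.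

Now the energies. What follows is electronic energy at PBE0-D3(BJ)/def2-TZVP on geometries from B3LYP-D3(BJ)/def2-SVP in the gas phase wherever nothing else is named, with each barrier counted from the separated molecules. The calculation gives a reaction energy in electronic energy between the separate, relaxed molecules of the two sides at PBE0-D3(BJ)/def2-TZVP//B3LYP-D3(BJ)/def2-SVP in the gas phase that comes to -25.1 kcal/mol. The optimised saddle point has a barrier in electronic energy above the complex of the two partners at PBE0-D3(BJ)/def2-TZVP//B3LYP-D3(BJ)/def2-SVP in the gas phase that comes to 5.5 kcal/mol. From the separated molecules, the step has a barrier in electronic energy above the separated molecules at PBE0-D3(BJ)/def2-TZVP//B3LYP-D3(BJ)/def2-SVP in the gas phase that comes to -2.6 kcal/mol. The blind forecast of 19.0 kcal/mol for the barrier in electronic energy above the separated molecules at PBE0-D3(BJ)/def2-TZVP//B3LYP-D3(BJ)/def2-SVP in the gas phase came out 21.6 kcal/mol too high. The separated molecules first bind to a complex that lies 8.1 kcal/mol below them; the saddle point lies above that complex and below the separated molecules: hence the minus sign.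

Each partner pays for the saddle point: partner A needs 15.9 kcal/mol of electronic energy to distort partner A into its transition-state shape at B3LYP-D3(BJ)/def2-SVP in the gas phase, and partner B needs 14.8 kcal/mol of electronic energy to distort partner B into its transition-state shape at B3LYP-D3(BJ)/def2-SVP in the gas phase. The contact between them brings an electronic interaction energy of -34.5 kcal/mol between the two distorted partners at the transition state at B3LYP-D3(BJ)/def2-SVP in the gas phase. The saddle point itself has a single imaginary frequency of 589i cm-1, and of the stretching of the four forming and breaking bonds in the imaginary mode, H4-C8 makes up 55%.

Next come the lengths around H6. The nitrogen side has H6-N6 at 1.03 Å at the reactant end of the path and H6-N6 at 1.11 Å at the transition state. The forecast of 1.09 Å for H6-N6 came out 0.02 Å too short, which counts as a hit. The oxygen side has H6-O3 at 0.97 Å at the product end of the path and H6-O3 at 1.44 Å at the transition state. The forecast of 1.60 Å for H6-O3 came out 0.16 Å too long. Around H4, the boron side has B4-H4 at 1.23 Å at the reactant end of the path and B4-H4 at 1.36 Å at the transition state, and the carbon side has H4-C8 at 1.11 Å at the product end of the path and H4-C8 at 1.42 Å at the transition state.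

How far have the bonds come? Bond orders are Wiberg bond orders in the IAO basis and charges are IAO charges, at B3LYP-D3(BJ)/def2-SVP. The bond order of H6-O3 at the transition state, 0.24, is smaller than that of H4-C8, 0.38. The bond order of B4-H4 at the transition state, 0.53, is smaller than that of H6-N6, 0.65. The two bonds between heavy atoms show a C8-O3 bond order of 1.40 at the transition state and a B4-N6 bond order of 0.89. For the hydrogen on its way to oxygen, H6-O3 has made 25% of its change in bond order, and H6-N6 has made 24% of its change in bond order. For the hydrogen on its way to carbon, H4-C8 has made 42% of its change in bond order, and B4-H4 has made 45% of its change in bond order. Along the path the bonds change in one stage. The four forming and breaking bonds have made 34% of their change in bond order on average at the transition state, with a synchronicity of 0.81 at the transition state. On the position of the saddle point along the path: the blind forecast that the transition state would be early holds: the saddle point is early.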